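I start from the drawing: `CC(C)(C)OC(=O)[C:5](/[CH:9]=[CH:3]\[CH:7]=[CH2:4])=[O:2]>>CC(C)(C)OC(=O)[C:5]1=[CH:9][CH:3]=[CH:7][CH2:4][O:2]1`. C5 carries the ketone oxygen O2 and the ester group. C4 is a methylene end. A chain runs from C5 through C9, C3 and C7 to C4. The product holds a six-membered ring. C4-O2 forms. C5-O2 drops to a single bond, and C9-C5 rises to a double bond. C3-C9 drops to a single bond, C7-C3 rises to a double bond, and C4-C7 drops to a single bond.

As drawn, from left to right, this step is a 6 pi electrocyclic ring closure.

The forecaster reasoned that the cis arrangement at C9-C3 would spare any isomerization. It reasoned that rotations into the all-s-cis conformer would cost some energy. The forecaster pictured a concerted closure with that cost inside the barrier. The forecaster argued that the ester group would help, since the new C9-C5 double bond would be conjugated with it. The forecaster expected the new carbon-oxygen sigma bond and the conjugated enol ether to outweigh the lost carbonyl pi bond. The closure should therefore run downhill in electronic energy.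

Now I need a number, and I fix the terms: unless something else is named, an energy here is an electronic energy at ωB97M-V/def2-TZVP on geometries from B3LYP-D3(BJ)/def2-SVP in the gas phase, and a barrier is counted from the reactant at its lowest located minimum. I begin with the bare climb, and the calculation gives a 20.8 kcal/mol barrier in electronic energy above the reactant at its lowest located minimum at ωB97M-V/def2-TZVP//B3LYP-D3(BJ)/def2-SVP in the gas phase. On the height of this climb, the blind forecast of 21.0 kcal/mol for the barrier in electronic energy above the reactant at its lowest located minimum at ωB97M-V/def2-TZVP//B3LYP-D3(BJ)/def2-SVP in the gas phase lies 0.2 kcal/mol over the calculated value and counts as a hit.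

I go on to other kinds of energy. Zero-point energy is the vibrational energy that every molecule keeps in its lowest vibrational state. With it I get a 20.8 kcal/mol barrier in electronic energy with zero-point energy above the reactant at its lowest located minimum at ωB97M-V/def2-TZVP//B3LYP-D3(BJ)/def2-SVP in the gas phase. Enthalpy is my next stop, where I find a 20.0 kcal/mol barrier in enthalpy above the reactant at its lowest located minimum at ωB97M-V/def2-TZVP//B3LYP-D3(BJ)/def2-SVP in the gas phase. Free energy comes next, and I note a 22.2 kcal/mol barrier in free energy (harmonic, 1 atm) above the reactant at its lowest located minimum at ωB97M-V/def2-TZVP//B3LYP-D3(BJ)/def2-SVP in the gas phase. I switch the standard state and have a 22.2 kcal/mol barrier in free energy (harmonic, 1 M) above the reactant at its lowest located minimum at ωB97M-V/def2-TZVP//B3LYP-D3(BJ)/def2-SVP in the gas phase. I treat the low modes separately and have a 21.8 kcal/mol barrier in free energy (low modes after Grimme, 1 atm) above the reactant at its lowest located minimum at ωB97M-V/def2-TZVP//B3LYP-D3(BJ)/def2-SVP in the gas phase. The same treatment in the other standard state leaves me with a 21.8 kcal/mol barrier in free energy (low modes after Grimme, 1 M) above the reactant at its lowest located minimum at ωB97M-V/def2-TZVP//B3LYP-D3(BJ)/def2-SVP in the gas phase.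

I keep the geometries and change the method. On the geometries optimised at B3LYP-D3(BJ)/def2-SVP, the saddle point's and those of the minima on both sides, the barrier in electronic energy above the reactant at its lowest located minimum in the gas phase comes to 19.7 kcal/mol at B3LYP-D3(BJ)/def2-SVP, 19.6 kcal/mol at B3LYP-D3(BJ)/def2-TZVP, 21.7 kcal/mol at M06-2X/6-31G(d), 21.4 kcal/mol at ωB97X-D/def2-SVP and 20.8 kcal/mol at ωB97M-V/def2-TZVP. I compare each with the geometry's own method. Staying with the same functional, in electronic energy in the gas phase, the change from B3LYP-D3(BJ)/def2-SVP to B3LYP-D3(BJ)/def2-TZVP//B3LYP-D3(BJ)/def2-SVP moves the barrier, counted from the reactant at its lowest located minimum, by 0.1 kcal/mol, which counts as about the same. For the Minnesota functional, in electronic energy in the gas phase, the change from B3LYP-D3(BJ)/def2-SVP to M06-2X/6-31G(d)//B3LYP-D3(BJ)/def2-SVP raises the barrier, counted from the reactant at its lowest located minimum, by 2.0 kcal/mol. For the range-separated functional, in electronic energy in the gas phase, the change from B3LYP-D3(BJ)/def2-SVP to ωB97X-D/def2-SVP//B3LYP-D3(BJ)/def2-SVP raises the barrier, counted from the reactant at its lowest located minimum, by 1.7 kcal/mol.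

I add solvent last. Acetonitrile comes up now: going from the gas phase to a conductor-like polarizable continuum model of acetonitrile at B3LYP-D3(BJ)/def2-SVP, in electronic energy, moves the barrier, counted from the reactant at its lowest located minimum, by 0.4 kcal/mol, which counts as about the same. I try its second model: going from the gas phase to the SMD (solvation model based on density) continuum model of acetonitrile at B3LYP-D3(BJ)/def2-SVP, in electronic energy, moves the barrier, counted from the reactant at its lowest located minimum, by 0.2 kcal/mol, which counts as about the same. Toluene is next: going from the gas phase to a conductor-like polarizable continuum model of toluene at B3LYP-D3(BJ)/def2-SVP, in electronic energy, moves the barrier, counted from the reactant at its lowest located minimum, by 0.2 kcal/mol, which counts as about the same. I try its second model too: going from the gas phase to the SMD (solvation model based on density) continuum model of toluene at B3LYP-D3(BJ)/def2-SVP, in electronic energy, moves the barrier, counted from the reactant at its lowest located minimum, by 0.3 kcal/mol, which counts as about the same.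

Now I look at where the step leads. The closure has a reaction energy of -10.5 kcal/mol in electronic energy between the minima at the two ends of the path at ωB97M-V/def2-TZVP//B3LYP-D3(BJ)/def2-SVP in the gas phase. The geometry's own method has a reaction energy of -7.2 kcal/mol in electronic energy between the minima at the two ends of the path at B3LYP-D3(BJ)/def2-SVP in the gas phase. The step also has a reaction energy of -5.1 kcal/mol in electronic energy between the separate, relaxed molecules of the two sides at ωB97M-V/def2-TZVP//B3LYP-D3(BJ)/def2-SVP in the gas phase. The blind forecast of -6.0 kcal/mol for the reaction energy in electronic energy between the separate, relaxed molecules of the two sides at ωB97M-V/def2-TZVP//B3LYP-D3(BJ)/def2-SVP in the gas phase lies 0.9 kcal/mol under the calculated value and counts as a hit.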